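What sits on and next to the reacting atoms? Here is the reaction as drawn: `COC(=O)[C:3]1=[C:2](OC)[N:7](C)[C:4](=[O:10])[C:5]1=[O:8]>>COC(=O)[C:3](/[C:2](OC)=[N:7]/C)=[C:5]=[O:8].[C-:4]#[O+:10]`. As drawn, from left to right, this step is a loss of carbon monoxide from a pyrrole-2,3-dione to an imidoylketene.

Start with the reactant, `COC(=O)[C:3]1=[C:2](OC)[N:7](C)[C:4](=[O:10])[C:5]1=[O:8]`, and walk round it with me. You have a five-membered ring of N7, C4, C5, C3 and C2. N7 carries a methyl group and is bonded to C4, a carbonyl carbon with O10. C4 is also bonded to C5, a second carbonyl carbon with O8, and you see the two carbonyl groups on neighbouring ring atoms. C5 is bonded to C3, which bears a methyl ester group. C3 is joined by a double bond to C2, which bears a methoxy group and is bonded to N7.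

Which bonds are gone on the product side? N7-C4 breaks and C4-C5 breaks, and the ring is open. C4 and O10 leave as `[C-:4]#[O+:10]`, where C4-O10 is drawn as a triple bond. Which bonds are new? You find no pair of atoms bonded in the open-chain product `C/[N:7]=[C:2](\OC)[C:3](=[C:5]=[O:8])C(=O)OC` that was unbonded in the reactant; what you find are new double bonds. N7-C2 rises to a double bond. C5-C3 rises to a double bond, and C5 carries two double bonds, one to C3 and one to O8. C3-C2 drops to a single bond.

The comparison is of electronic energies in the gas phase; reaction energies are differences between the separate, relaxed molecules of the two sides; one set of geometries, optimised at B3LYP-D3(BJ)/def2-SVP, serves both levels. This step's reaction energy is 37.5 kcal/mol at B3LYP/def2-SVP and 41.4 kcal/mol at B3LYP-D3(BJ)/def2-SVP, a shift of +3.9 kcal/mol. Among the 226 steps counted for this class, the shift has its median at +3.9 kcal/mol; +3.4 kcal/mol to +4.2 kcal/mol holds eight of ten; this step, one of those counted, lies inside that span. Given a further step of the class, add 3.9 kcal/mol to its reaction energy at B3LYP/def2-SVP to estimate the one at B3LYP-D3(BJ)/def2-SVP, give or take 0.5 kcal/mol, that span's farthest reach from its median; the margin is on the shift between the two levels alone, not on how accurate either level is. On this step 37.5 kcal/mol plus 3.9 kcal/mol gives 41.4 kcal/mol, which is the value computed at B3LYP-D3(BJ)/def2-SVP to the tenth. This step's reaction energy is better taken from ωB97M-V/def2-TZVP, which on the same geometries gives +30.4 kcal/mol.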